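Bonds made and broken in `Fc1cccc([N:3]=[N+:1]=[N-:4])c1.C[C:5]#[C:8]Br>>C[c:5]1[n:3](-c2cccc(F)c2)[n:1][n:4][c:8]1Br`: N3-C5 and N4-C8 are the two that form, and the list of breaking bonds is empty. As drawn, from left to right, this step is a 1,3-dipolar cycloaddition of an azide to an alkyne. The azide `[N-:4]=[N+:1]=[N:3]c1cccc(F)c1` is a chain of three nitrogens on a benzene ring: N3 bears the ring, N1 in the middle carries the formal plus charge, and N4 at the end carries the formal minus charge. The fluorine stands meta to the ring carbon that bears N3. The alkyne `C[C:5]#[C:8]Br` has its triple bond between C5 and C8, with a methyl group on C5 and a bromine on C8. N3-C5 joins the nitrogen that bears the aryl group to the carbon that bears the methyl group. N4-C8 joins the end nitrogen to the carbon that bears the bromine. The product `C[c:5]1[c:8](Br)[n:4][n:1][n:3]1-c1cccc(F)c1` holds a five-membered ring of three nitrogens and two carbons, in the sequence N3, N1, N4, C8, C5. The formal charges of the azide are gone from it. C5-C8, triple in the alkyne, is now a ring bond, and N1-N4, double in the azide as drawn, is a ring bond too. All barriers rest on electronic energies from B3LYP-D3(BJ)/def2-SVP; the structures are the gas-phase ones throughout, and a solvent model is laid on them in single-point calculations; barriers are heights above the separated molecules. From the gas phase to a conductor-like polarizable continuum model of acetonitrile this step's barrier goes from 16.2 kcal/mol to 17.3 kcal/mol, a shift of +1.1 kcal/mol with the change of medium. In the class as counted, 486 steps, the same change of medium shifts the barrier by +2.0 kcal/mol in the median, and by +1.0 kcal/mol to +3.1 kcal/mol in eight of ten; this step belongs to those counted and lies within that span. With a further step of the class in view, the barrier in the conductor-like model of acetonitrile is estimated as the one in the gas phase plus 2.0 kcal/mol; the margin that goes with the estimate is 1.1 kcal/mol, the span's greatest distance from the median; no error of a continuum model is in that margin, only the spread of the shift; with 1.1 kcal/mol of margin on 2.0 kcal/mol, eight cases of ten share the sign of the shift, while its size runs from +1.0 kcal/mol to +3.1 kcal/mol. Carried out on this step, the rule gives 16.2 kcal/mol plus 2.0 kcal/mol, that is 18.2 kcal/mol; in the conductor-like model of acetonitrile the calculation finds 17.3 kcal/mol, and that leaves 0.9 kcal/mol, inside the margin; had nothing been added, 1.1 kcal/mol would lie between the two.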